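`CCOC(=O)[C:3]#[N+:2][S-:1].FC(F)(F)[C:4]#[CH:5]`

Two bonds have to be made, C3-C5 and S1-C4, and none has to be broken outright in the step as drawn: `CCOC(=O)[C:3]#[N+:2][S-:1].FC(F)(F)[C:4]#[CH:5]>>CCOC(=O)[c:3]1[n:2][s:1][c:4](C(F)(F)F)[cH:5]1`. C3-N2 and C5-C4 stay in place as links, each drawn as a triple bond on the left and as a ring bond on the right. What can a careful reader take from the drawing alone? On the left, C3 carries the ethyl ester group and is joined to N2, which bears the formal positive charge. S1 is the terminal atom and bears the formal negative charge. In the other reactant, C4 carries the trifluoromethyl group and C5 carries the one hydrogen. The labels tie S1 to the carbon bearing the trifluoromethyl group and C3 to the carbon bearing the hydrogen. N2 stays bonded to both S1 and C3. The ring of the drawn product has five members.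

As drawn, from left to right, this step is a 1,3-dipolar cycloaddition of a nitrile sulfide to an alkyne.

The bonds to watch are C3-C5 and S1-C4. Where on the path does the transition state lie, and how high is it? Do C3-C5 and S1-C4 change together or one after the other? How much energy separates the two ends of the path?

Each answer needs a stated footing before a number can be weighed. As a convention, energies are given in electronic energy at B3LYP-D3(BJ)/def2-SVP in the gas phase, unless something else is named, and a barrier is counted from the complex of the two partners. A claim about the progress of a bond needs a definition of its own: bond orders are Wiberg bond orders in the IAO basis.

The location of the saddle is the thing to pin down. The transition state comes at 20% of the stretch of the path in which the bonds change. How high does that point stand? The climb comes out as a 6.8 kcal/mol barrier in electronic energy above the complex of the two partners at B3LYP-D3(BJ)/def2-SVP in the gas phase. Set beside it is an 8.5 kcal/mol barrier in electronic energy above the complex of the two partners at ωB97M-V/def2-TZVP//B3LYP-D3(BJ)/def2-SVP in the gas phase.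

A sceptic then asks how much of the bond change has happened at that saddle. Judged by how far the bond changes have come, the transition state is early. Is there a resting place anywhere along the way, a second saddle to account for? The path has a single stage.

Now to the two new bonds. Which of them has come further at the saddle? At the transition state, C3-C5 and S1-C4 are about equally far along.

One position on the path is a thin basis, and the atoms themselves deserve a look: the contact between the two carbons, and the contact between sulfur and carbon. At 26% of the stretch of the path in which the bonds change the electronic energy at B3LYP-D3(BJ)/def2-SVP in the gas phase is 6.4 kcal/mol above the complex of the two partners, with C3-C5 at 2.22 Å (bond order 0.30), S1-C4 at 2.76 Å (0.24).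

What has to be checked next is where each of the two bonds reaches the middle of its change. C3-C5 is half changed at 42% of the stretch of the path in which the bonds change, and S1-C4 is half changed at 50% of that stretch.

Those are positions along the path, and they leave the atoms themselves still to be inspected. What do the lengths and bond orders of the two new bonds look like near the close of the stretch? At 99% of the stretch of the path in which the bonds change the electronic energy at B3LYP-D3(BJ)/def2-SVP in the gas phase is 69.7 kcal/mol below the complex of the two partners, with C3-C5 at 1.47 Å (bond order 1.19), S1-C4 at 1.87 Å (1.08). At 99% of that stretch the path is not yet at its end: the energy there lies 13.3 kcal/mol above the minimum at the product end of the path. The calculation finds a reaction energy of -83.0 kcal/mol in electronic energy between the minima at the two ends of the path at B3LYP-D3(BJ)/def2-SVP in the gas phase. On the same geometries the more reliable ωB97M-V/def2-TZVP gives this step a reaction energy of -93.6 kcal/mol.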